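How do the bonds change in `C[S@@:1](=[N:4]C(=O)C#N)[C:2](C)(C)[CH3:7]>>C[S:1][NH:4]C(=O)C#N.C[C:2](C)=[CH2:7]`, read from left to right?

Three bonds are made or broken: H7-N4 forms, H7-C7 breaks and C2-S1 breaks. The step drawn here, read from left to right, is a syn elimination of a sulfilimine over five centres, the nitrogen taking the beta hydrogen, giving an alkene and a sulfenamide.

On the left stands one molecule, the sulfilimine `C[S@@:1](=[N:4]C(=O)C#N)[C:2](C)(C)[CH3:7]`. Its sulfur, S1, has three partners: a methyl group, the carbon C2 and the nitrogen N4, and a double bond joins N4 to S1 as drawn. S1 is drawn as a stereocentre. N4 has one further substituent, a carbonyl carbon, and that carbonyl carbon bears a cyano group. C2 carries three methyl carbons, and C7 is one of them. H7 is one of the three hydrogens on C7.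

On the right stand two molecules. The sulfenamide `C[S:1][NH:4]C(=O)C#N` has a single bond between S1 and N4, and a methyl group as the other partner of S1, which is drawn there with no stereocentre. N4 in this product bears H7 and the carbonyl carbon with its cyano group. The alkene `[CH2:7]=[C:2](C)C` holds C2 and C7: C7-C2 rises to a double bond, C7 is a methylene end, and C2 bears two methyl groups.

Each reaction energy is taken between the separate, relaxed molecules of the two sides; one set of geometries, optimised at B3LYP-D3(BJ)/def2-SVP, serves both levels; electronic energies in the gas phase are used throughout. The reaction energy of this step is 1.3 kcal/mol at B3LYP-D3(BJ)/def2-SVP, 3.7 kcal/mol at B3LYP-D3(BJ)/def2-TZVP; that is a shift of +2.4 kcal/mol. Within the class, over 95 counted steps, the same change of level shifts the reaction energy by +3.6 kcal/mol in the median, by +2.5 kcal/mol to +4.8 kcal/mol in eight of ten; this step is among those counted and lies under that span. For a further step in this class, the reaction energy at B3LYP-D3(BJ)/def2-TZVP is estimated as the one at B3LYP-D3(BJ)/def2-SVP plus 3.6 kcal/mol, give or take 1.2 kcal/mol (how far that span reaches from its median); such a margin covers the move from one level to the other and says nothing of the error left at the second. On this step: 1.3 kcal/mol plus 3.6 kcal/mol gives 4.9 kcal/mol, where B3LYP-D3(BJ)/def2-TZVP gives 3.7 kcal/mol, 1.2 kcal/mol away, inside the margin; without the median shift the two values lie 2.4 kcal/mol apart; since the margin is the span's longer side, a step beyond the end nearer the median can still lie inside it.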